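`C[N+:5](=[CH2:4])[CH-:6][C:2]1=[C:7]([CH3:1])CCCC1>>C[N:5]([CH3:4])/[CH:6]=[C:2]1/CCCC[C:7]1=[CH2:1]`

`FC(F)[N+:5](=[CH2:4])[CH-:6][C:2]1=[C:7]([CH3:1])CCCC1>>FC(F)[N:5]([CH3:4])/[CH:6]=[C:2]1/CCCC[C:7]1=[CH2:1]`

The two reactions drawn here belong to one class: read from left to right, each is a [1,6] shift of hydrogen from a methyl group, cis to the dipole on the far carbon of the vinyl group, to the methylene end of a vinyl azomethine ylide, giving an N-methyl-1-aminodiene.

One thing separates the two drawings: N5 carries a methyl group in the methyl member and a difluoromethyl group in the difluoromethyl member. Every other atom is the same in both. Each starting molecule is built on a six-membered carbon ring with a ring double bond, a methyl group on one end of that double bond and the ylide chain on the other. C7 holds the methyl carbon C1. C2 holds C6, C6 is bonded to N5, and N5 is double-bonded to the methylene carbon C4. N5 bears the plus charge and C6 the minus charge.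

In both members one bond forms, H1-C4, and one breaks, H1-C1. In the same step C1-C7 rises to a double bond, C2-C6 rises to a double bond, C7-C2 drops to a single bond and N5-C4 drops to a single bond.

The changed group sits on N5, which keeps its three neighbours and is next to C4, the carbon that takes H1.

The products are neutral dienes, with C2 and C7 each carrying a double bond out of the ring. C4 ends as a methyl group on N5. The methyl member gives a diene with two methyl groups on nitrogen, and the difluoromethyl member gives one with a methyl group and a difluoromethyl group there.

Both media use one set of geometries, optimised in the gas phase; a barrier means, for both members, the height above the reactant at its lowest located minimum; at 1.0 kcal/mol or less a gap counts as too close to call; the barriers are given in electronic energy, all of them at B3LYP-D3(BJ)/def2-SVP.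

In the gas phase the barrier is 7.6 kcal/mol for the methyl member and 2.6 kcal/mol for the difluoromethyl member, a gap of 5.0 kcal/mol with the difluoromethyl member as the lower.

The methyl member comes to a barrier of 7.9 kcal/mol in a conductor-like polarizable continuum model of acetonitrile, the difluoromethyl member to one of 2.8 kcal/mol: the two lie 5.1 kcal/mol apart, and the difluoromethyl member has the lower barrier.

The barriers move by +0.3 kcal/mol for the methyl member and by +0.2 kcal/mol for the difluoromethyl member between the gas phase and the conductor-like model of acetonitrile: the gap (the difluoromethyl member's barrier less the methyl member's) goes from -5.0 kcal/mol to -5.1 kcal/mol and so moves by 0.1 kcal/mol.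

With 58 pairs of 63 reactions of this class counted, a barrier's move has a median size of 0.4 kcal/mol, a gap's move one of 0.3 kcal/mol, and eight of ten gaps move by no more than 0.5 kcal/mol; the order that is called in the gas phase, in 32 pairs, stands in the conductor-like model of acetonitrile in 31, is turned round in none and is too close to call in 1; this pair is one of those counted.

When a further pair of the class is taken up, the gap in the conductor-like model of acetonitrile is estimated as the gap in the gas phase, plus or minus 0.5 kcal/mol in eight cases of ten; a barrier by itself moves by 0.4 kcal/mol in the median, more than a gap (0.3 kcal/mol) but less than twice as far; the 0.5 kcal/mol comes from the spread of the gaps' moves and says nothing of the error of the continuum model.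

Here the gap moves by 0.1 kcal/mol, which is within the allowance of 0.5 kcal/mol; the difluoromethyl member has the lower barrier in the gas phase and in the conductor-like model of acetonitrile alike: the order holds.

How often such an estimate holds was counted on some computed cases of the class; for further cases it may hold less often.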